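`[CH2:7]=[CH:2][CH2:9][CH2:3][CH:1]=[CH2:5]`

Let us draw the ring in which the bonds change: C7, C2, C9, C3, C1, C5, six carbons, and the calculation finds them in a boat shape at the saddle point. The molecule is `C=CCCC=C`, labelled `[CH2:7]=[CH:2][CH2:9][CH2:3][CH:1]=[CH2:5]`, a chain with a double bond at each end. We read the changes off the drawing. C7-C5 forms between the two terminal methylene carbons. C9-C3 breaks in the middle of the chain. C2-C9 rises to a double bond, and C3-C1 rises to a double bond. C7-C2 drops to a single bond, and C1-C5 drops to a single bond. What we get is `[CH2:7]([CH:2]=[CH2:9])[CH2:5][CH:1]=[CH2:3]`, the same molecule with its atoms in new places.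

How high is the barrier, then? And what do we mean when we say "the barrier" of this saddle point? We need a convention on the board: what follows is electronic energy at ωB97M-V/def2-TZVP on geometries from B3LYP-D3(BJ)/def2-SVP in the gas phase wherever nothing else is named, with each barrier counted from the reactant at its lowest located minimum. With that fixed, the calculation gives a barrier in electronic energy above the reactant at its lowest located minimum at ωB97M-V/def2-TZVP//B3LYP-D3(BJ)/def2-SVP in the gas phase that comes to 46.9 kcal/mol.

Now we walk through the kinds of energy. Zero-point energy is the vibrational energy that a molecule keeps even in its lowest vibrational state. With it included we have a barrier in electronic energy with zero-point energy above the reactant at its lowest located minimum at ωB97M-V/def2-TZVP//B3LYP-D3(BJ)/def2-SVP in the gas phase that comes to 45.8 kcal/mol. What does the thermal part do? We write down that going from electronic energy to enthalpy at B3LYP-D3(BJ)/def2-SVP in the gas phase lowers the barrier, counted from the reactant at its lowest located minimum, by 1.7 kcal/mol. Next on the board comes a barrier in free energy (harmonic, 1 atm) above the reactant at its lowest located minimum at ωB97M-V/def2-TZVP//B3LYP-D3(BJ)/def2-SVP in the gas phase that comes to 47.5 kcal/mol. How much hangs on the treatment of the low modes? Here we note a barrier in free energy (low modes after Grimme, 1 atm) above the reactant at its lowest located minimum at ωB97M-V/def2-TZVP//B3LYP-D3(BJ)/def2-SVP in the gas phase that comes to 47.2 kcal/mol.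

We leave the standard state for the end and turn to the level of theory, keeping the geometries as they are. Side by side, the barrier in electronic energy above the reactant at its lowest located minimum in the gas phase, always with the saddle point and the minima on both sides as optimised at B3LYP-D3(BJ)/def2-SVP, comes to 40.2 kcal/mol at B3LYP-D3(BJ)/def2-SVP, 44.6 kcal/mol at M06-2X/6-311+G(d,p), 42.1 kcal/mol at PBE0-D3(BJ)/def2-TZVP, 48.0 kcal/mol at ωB97M-V/def2-SVP and 46.9 kcal/mol at ωB97M-V/def2-TZVP. Against the geometry's own level we can write the shifts one at a time. In electronic energy in the gas phase, the change from B3LYP-D3(BJ)/def2-SVP to PBE0-D3(BJ)/def2-TZVP//B3LYP-D3(BJ)/def2-SVP raises the barrier, counted from the reactant at its lowest located minimum, by 1.8 kcal/mol. In electronic energy in the gas phase, the change from B3LYP-D3(BJ)/def2-SVP to M06-2X/6-311+G(d,p)//B3LYP-D3(BJ)/def2-SVP raises the barrier, counted from the reactant at its lowest located minimum, by 4.3 kcal/mol. In electronic energy in the gas phase, the change from B3LYP-D3(BJ)/def2-SVP to ωB97M-V/def2-SVP//B3LYP-D3(BJ)/def2-SVP raises the barrier, counted from the reactant at its lowest located minimum, by 7.8 kcal/mol.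

What remains is the standard state, and for it we write in the last corner of the board a barrier in free energy (low modes after Grimme, 1 M) above the reactant at its lowest located minimum at ωB97M-V/def2-TZVP//B3LYP-D3(BJ)/def2-SVP in the gas phase that comes to 47.2 kcal/mol.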